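The ring of atoms in which the bonds change: which atoms make it up in `N[C:8](=[O:6])/[C:4](O)=[CH:3]/O>>N[C:8]1=[C:4](O)[CH:3](O)[O:6]1`, and what becomes of them?

In this step a carbon-oxygen bond forms, a carbon-carbon single bond becomes a double bond, a carbon-carbon double bond becomes a single bond and a carbon-oxygen double bond becomes a single bond; the steps of its class, steps that start from one molecule, taken from a public data set and computed anew, all share this pattern of bonds between the same elements. Membership goes by the changing bonds and by which of them share an atom, not by what else the molecule bears; the largest member has 8 non-hydrogen atoms.

Take the structures as they are drawn. At the saddle point the reacting atoms are C3, C4, C8 and O6, and these four form the ring you ask about. The reactant is an open chain. C8 is the carbonyl carbon of a primary amide: it bears the amino group, and O6 is its carbonyl oxygen. C8 is joined to C4, which bears a hydroxyl group and stands in a double bond to C3. C3 bears a second hydroxyl group and one hydrogen, which makes this end of the molecule an enediol. In the step, C3-O6 forms, joining the carbonyl oxygen to the hydrogen-bearing carbon of the double bond. C4-C3 drops to a single bond, C8-C4 rises to a double bond, and C8-O6 drops to a single bond. What is new in the product is a four-membered ring with O6 as an ether oxygen between C3 and C8. C3 is now a saturated carbon bearing hydroxyl and hydrogen, and the ring double bond joins the amino-bearing C8 to the hydroxyl-bearing C4.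

B3LYP-D3(BJ)/def2-SVP, gas phase, for energies, geometries and harmonic frequencies alike; in this class one molecule passes through the saddle point, and both barriers count from the minimum at the reactant end of the path. The energy that vibrations keep at absolute zero, the zero-point energy, differs between starting point and saddle point: that difference is added to the electronic barrier. A correction of -1.3 kcal/mol leads from this step's barrier of 53.7 kcal/mol in electronic energy to 52.4 kcal/mol with zero-point energy. Among 108 steps of this class the correction runs from -1.6 kcal/mol to -0.3 kcal/mol in four cases of five, with -0.9 kcal/mol as its median; the step told here lies inside that range. The rule to carry over: electronic barrier less 0.9 kcal/mol gives the barrier with zero-point energy, within 0.7 kcal/mol for at least four in five counted steps. Here: 53.7 kcal/mol less 0.9 kcal/mol leaves 52.8 kcal/mol, against 52.4 kcal/mol computed: 0.4 kcal/mol apart, inside the margin.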